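Which bonds change in the step drawn here, what barrier does it carry, and what margin belongs to a further step of its class? In `C[CH2:9][CH:7](O)[NH:1][CH:3](C)C>>C[C:3](C)=[NH+:1][CH-:7]O.C[CH3:9]`, the reactant has a hydroxyl group and a hydrogen on C7, which is also joined to N1 and C9; a methyl group sits on C9, N1 bears one hydrogen, and C3 bears two methyl groups and H3. The class of this step gathers steps that start from one molecule, drawn from two public data sets and recomputed at one level, in each of which, as here, a carbon-hydrogen bond forms, a carbon-carbon bond breaks, a carbon-hydrogen bond breaks and a carbon-nitrogen single bond becomes a double bond. For the class it counts which bonds change and which of them share an atom, nothing else in the molecule; no member has more than 10 non-hydrogen atoms. The reactant is one neutral molecule with N1 as the link between C7 and C3, so the two carbons that lose a bond stand on either side of that nitrogen. C7-C9 breaks, and the ethyl fragment, C9 with its methyl group, leaves C7. C3-H3 breaks on the other side of N1. C9-H3 forms in the same step, so H3 ends on the carbon released from C7. C3-N1 rises to a double bond. Two molecules result. One is ethane, `C[CH3:9]`. The other is `C[C:3](C)=[NH+:1][CH-:7]O`, in which C3 now bears no hydrogen, N1 carries a formal positive charge, and C7 carries a formal negative charge at the place where C9 was attached. Both barriers count from the minimum at the reactant end of the path, at B3LYP-D3(BJ)/def2-SVP in the gas phase, with geometries and harmonic frequencies of that level; in this class one molecule passes through the saddle point. The zero-point energy is the vibrational energy left at absolute zero; the saddle point's share less the starting point's is added to the electronic barrier. -6.1 kcal/mol: that is the correction of this step, whose barrier is 75.7 kcal/mol in electronic energy and 69.6 kcal/mol with zero-point energy. 69 steps of the class are counted: their median correction is -5.8 kcal/mol, and four of five run from -6.5 kcal/mol to -4.4 kcal/mol; this step's correction lies inside that range. A margin of 1.4 kcal/mol around the electronic barrier less 5.8 kcal/mol took in at least four in five of these steps: keep it for a further step. The rule's answer for this step is 69.9 kcal/mol, the calculated barrier 69.6 kcal/mol; they part by 0.3 kcal/mol: inside the margin. B3LYP-D3(BJ)/def2-SVP puts this step's electronic barrier too low: on the same geometries ωB97M-V/def2-TZVP gives 85.2 kcal/mol.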